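`O=C1/C(=C/C#Cc2ccccc2)COc2cc[c:2]([I:3])cc21.[Cu:4]<-1(<-[n]2ccccc2-c2cccc[n]12)[N:1]1CCCC1=O>>[Cu:4]<-1([c:2]2cc3C(=O)/C(COc3cc2)=C/C#Cc2ccccc2)(<-[n]2c(cccc2)-c2[n]1cccc2)([I:3])[N:1]1CCCC1=O`

Start at the phenyl ring, the outer end of the first molecule. It carries an alkyne, and the alkyne leads into an alkene. The far alkene carbon belongs to a six-membered ring, where it sits between a ketone carbon and a methylene carbon. The methylene carbon continues to a ring oxygen, and both the ring oxygen and the ketone carbon join a fused benzene ring. On that benzene ring we reach C2, which sits across the ring from the carbon holding the ring oxygen and carries the iodine I3. The second molecule holds the metal, Cu4. In the starting complex Cu4 bears bipyridine and a deprotonated pyrrolidinone. N1 is the ring nitrogen of that five-membered lactam, and it sits next to the carbonyl carbon. An arrow in the drawing is a bond whose two electrons come from the ligand. The neural network potential OrbMol v2 gave both geometries and energies. The two molecules form a single complex at the start. The aryl halide is not yet bound to Cu4 at the start, and its approach is part of the climb.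

Now compare the two drawings. In the drawing Cu4-C2 and Cu4-I3 form while C2-I3 breaks. The step is the cleavage of an aryl-halogen bond at a neutral copper complex, an oxidative addition. In the end structure, Cu4 holds C2, I3, N1 and both bipyridine nitrogens. The alkyne, the alkene and the ketone keep the same connections throughout.

The drawing leaves some questions open. What spin does the complex carry? How far has C2-I3 stretched at the transition state? How far along are the new bonds to the metal? What does the path cost in energy? Take the spin first. The complex was taken as a singlet throughout.

Next comes the bond that breaks. C2-I3 runs from 2.09 Å through 2.44 Å at the transition state to 3.04 Å. Then come the new bonds at the metal. Cu4-C2 is 2.03 Å at the saddle point and 1.90 Å at the end. At the transition state Cu4-I3 is 2.52 Å, at the end 2.49 Å. The lactam nitrogen is worth a look too. Cu4-N1 is 1.98 Å in the transition structure and 1.90 Å at the end. Last, the angles around Cu4. The angle C2-Cu4-I3 is 64° in the transition structure and 87° at the end. At the transition state the angle N1-Cu4-C2 is 94°, at the end 84°.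

Now the energies. OrbMol v2 approximates ωB97M-V/def2-TZVPD, and a small network taught at that level on like steps corrected its electronic energies. The electronic energies hold no zero-point energy. Barriers count from the starting minimum, in gas-phase electronic energy. The path crosses a saddle point 25.2 kcal/mol above the start. The start is one located arrangement of the partners, in one conformer, which need not be the lowest. The end lies 20.5 kcal/mol above the start. That leaves an activation barrier of 4.7 kcal/mol for the way back. One nitrogen of the chelating ligand is held only loosely by copper once this step has ended.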